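Groups first, on the step as drawn, `CC(C)C[C:5]1=[CH:1][CH2:8][S:6](=O)(=O)[CH2:3][CH:10]=[CH:7]1>>CC(C)C/[C:5]([CH:1]=[CH2:8])=[CH:7]/[CH:10]=[CH2:3].O=[S:6]=O`: the sulfone sulfur S6 carries two oxygens and sits between two methylene carbons, C8 and C3. Next to those methylene carbons stand alkene carbons, C1 beside C8 and C10 beside C3, each bearing one hydrogen. C7 also bears one hydrogen, and C5 bears the isobutyl group, the one branch on the ring. The reactant is a seven-membered ring, with double bonds drawn between C1 and C5 and between C7 and C10, and a single bond drawn between C5 and C7. The step drawn here, read from left to right, is a cheletropic loss of sulfur dioxide from a 2,7-dihydrothiepine 1,1-dioxide to a hexa-1,3,5-triene whose middle double bond is cis along the chain. C8-S6 breaks and C3-S6 breaks in the same step, and S6 leaves with its two oxygens as sulfur dioxide, `O=S=O`. The carbon product is the open chain `[CH2:3]=[CH:10]/[CH:7]=[C:5](\[CH:1]=[CH2:8])CC(C)C`. New in it: C8-C1, C5-C7 and C10-C3 each rise to a double bond, and C1-C5 and C7-C10 each drop to a single bond. C8 and C3 are now the two methylene ends of the chain, each bearing two hydrogens and no sulfur. Both barriers are electronic energies in the gas phase, counted from the reactant at its lowest located minimum, on geometries from B3LYP-D3(BJ)/def2-SVP. +4.3 kcal/mol: by so much this step's barrier moves from B3LYP-D3(BJ)/def2-SVP, 20.8 kcal/mol, to B3LYP-D3(BJ)/def2-TZVP, 25.1 kcal/mol. For that change the class's median is +4.9 kcal/mol over 109 steps computed alike; eight of ten lie between +4.3 kcal/mol and +5.3 kcal/mol; this step lies at the lower edge of that span. The rule to carry over to a next step of this class computed alike: barrier at B3LYP-D3(BJ)/def2-SVP plus the class's median gives the barrier at B3LYP-D3(BJ)/def2-TZVP, within 0.6 kcal/mol for eight of ten or more of the steps counted. This step's own two misses: 4.3 kcal/mol with nothing added, 0.6 kcal/mol with the median added (25.7 kcal/mol against 25.1 kcal/mol); the second is within the allowance. This step is itself among the 109 steps counted. With the geometries unchanged, a better level, ωB97M-V/def2-TZVP, gives this step a barrier of 37.1 kcal/mol.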